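`CC/[CH:9]=[N+:6](/C)[O-:8].N#CC[CH:4]=[CH2:2]`

An ethyl group sits on C9 of `CC/[CH:9]=[N+:6](/C)[O-:8]`, a methyl group sits on the neighbouring N6, and a cyanomethyl group sits on C4 of `N#CC[CH:4]=[CH2:2]`, whose other alkene carbon, C2, is a methylene end. One molecule stands on the product side, `CC[C@@H:9]1[N:6](C)[O:8][C@H:4](CC#N)[CH2:2]1`. As drawn, from left to right, this step is a 1,3-dipolar cycloaddition of a nitrone to an alkene. In the nitrone, C9 is doubly bonded to N6, which carries a formal positive charge, and O8 on that nitrogen carries a formal negative charge. The alkene brings its double bond between C2 and C4. Two bonds form: C9-C2 joins the nitrone's carbon to the methylene end, and O8-C4 joins the nitrone's oxygen to the carbon bearing the cyanomethyl group. C9-N6 drops to a single bond, and C2-C4 drops to a single bond. The product as drawn has no formal charge on N6 or O8. Its new ring has five members, C9, N6, O8, C4 and C2, with the methylene carbon C2 standing between the ring carbons that bear the ethyl and cyanomethyl groups. C9 and C4 are drawn as stereocentres, each with its configuration specified. Everything here is at B3LYP-D3(BJ)/def2-SVP in the gas phase, the geometries and harmonic frequencies too; for both reaction energies the reactant side's energy is taken off the product side's: a difference between the separate, relaxed molecules of the two sides; throughout this class two molecules become one. This step has an electronic reaction energy of -31.7 kcal/mol; with zero-point energy it stands at -27.5 kcal/mol: a correction of +4.2 kcal/mol. Zero-point energy is what vibrations hold even at absolute zero; one molecule made from two has more vibrations than the two had together. Over 22,029 computed steps of every class in which two molecules become one (up to 28 non-hydrogen atoms), the corrections have their median at +4.5 kcal/mol; +3.4 kcal/mol to +5.6 kcal/mol holds four in five; so a step of no known class is estimated by its electronic reaction energy plus 4.5 kcal/mol, with 1.1 kcal/mol as the margin. That margin comes from the classes counted, most of them cycloadditions, and holds less often outside them. Within the class, over 494 counted steps, the correction has its median at +4.2 kcal/mol; +3.6 kcal/mol to +4.7 kcal/mol holds four of five; this step lies inside that range. The finer rule puts the reaction energy with zero-point energy of a further step of the class at its electronic reaction energy plus 4.2 kcal/mol, margin 0.6 kcal/mol, that range's farthest reach from its median; it is the correction's spread that the margin measures: how accurate the reaction energy is at this level is another matter. For this step the coarser estimate is -27.2 kcal/mol, the computed value -27.5 kcal/mol: 0.3 kcal/mol away, inside the coarser rule's margin of 1.1 kcal/mol. With the class's median, -31.7 kcal/mol plus 4.2 kcal/mol, the estimate for this step, -27.5 kcal/mol, meets the computed value to the tenth; here the class's rule comes nearer.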